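The forecaster could see the drawn structures, the list of bonds that change, and the level and medium of the calculation to come; it saw no energy, no length and no bond order. The reactant is `[H]/N=C(/COC=O)N=C`, written with labels as `[H]/N=[C:4](/C[O:5][CH:3]=O)[N:1]=C`. In it the formyl carbon C3 hangs on the ester oxygen O5, a methylene group links O5 to the carbon C4, and C4 carries both an imine NH and the nitrogen N1. The products are `[H]/N=[C:4]1/C[O:5]1`, a ring of three atoms, and the open fragment `C=[N:1][CH:3]=O`. Two bonds form and two break. C3-N1 forms and C4-O5 forms. C3-O5 breaks and C4-N1 breaks. The formyl group thus moves from oxygen to nitrogen, and the oxygen that it leaves closes the small ring on C4.

The forecaster reasoned that the transfer of the formyl group from oxygen to nitrogen would in itself be cheap. It reasoned that the cost should lie in making a small ring with an exocyclic imine and in severing the link between C4 and N1 with no compensation at C4. The products should therefore lie high above the reactant, and the transition state was expected to be late. The forecaster thought that N1 would reach C3 early, so that C3-N1 should stand close to a somewhat elongated single bond at the saddle point. It reasoned that C4-N1 would have to be stretched past a single-bond length to let O5 bridge to C4. For the barrier the forecaster argued that it should exceed the energy of reaction by the price of the ring and of the lost conjugation.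

Geometry comes first in the calculation. The reacting atoms form a ring of four atoms at the saddle point, which has a single imaginary frequency of 502i cm-1. For the new bond to nitrogen the optimised structure has a C3-N1 distance of 1.47 Å at the transition state, on the way to a C3-N1 distance of 1.38 Å at the product end of the path. The blind forecast of 1.60 Å for C3-N1 at the transition state was 0.13 Å too long, which counts as a hit. The bond that C4 gives up starts from a C4-N1 distance of 1.40 Å at the reactant end of the path and stands at a C4-N1 distance of 1.68 Å at the transition state. On this second length, the forecast of 1.95 Å for C4-N1 was 0.27 Å too long. The two bonds to oxygen complete the ring: C4-O5 at the transition state, 1.65 Å, is shorter than C3-O5, 2.33 Å.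

How far has each bond come at this point? A convention is needed here: the charges are IAO charges and the bond orders are of Wiberg's kind, in the IAO basis, at B3LYP-D3(BJ)/def2-SVP. On the formyl side, C3-N1 has covered 77% of the way to its product bond order at the transition state, and C3-O5 has covered 89% of the way to its product bond order. At C4, C4-O5 has covered 53% of the way to its product bond order, and C4-N1 has covered 45% of the way to its product bond order. Over the whole set, the four forming and breaking bonds have made 66% of their change in bond order on average, and the computed structure shows a synchronicity of 0.83 at the transition state. As for the sequence, along the path C3-N1 changes before C4-N1, and along the path C4-O5 lags behind C3-O5. The path runs in one stage. The motion across the saddle point belongs to C4: C4-O5 makes up 45% of the stretching of the four forming and breaking bonds in the imaginary mode, and C4-N1 makes up 42% of the stretching of the four forming and breaking bonds in the imaginary mode. Regarding the position of the saddle point, the blind forecast that the transition state would be late holds: the transition state is late.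

The energies remain, and for them what follows is electronic energy at ωB97M-V/def2-TZVP on geometries from B3LYP-D3(BJ)/def2-SVP in the gas phase wherever nothing else is named, with each barrier counted from the minimum at the reactant end of the path. From one end of the path to the other the calculation finds a reaction energy of 39.4 kcal/mol in electronic energy between the minima at the two ends of the path at ωB97M-V/def2-TZVP//B3LYP-D3(BJ)/def2-SVP in the gas phase. The climb to the saddle point comes out as a 76.7 kcal/mol barrier in electronic energy above the minimum at the reactant end of the path at ωB97M-V/def2-TZVP//B3LYP-D3(BJ)/def2-SVP in the gas phase. The blind forecast of 52.0 kcal/mol for the barrier in electronic energy above the minimum at the reactant end of the path at ωB97M-V/def2-TZVP//B3LYP-D3(BJ)/def2-SVP in the gas phase was 24.7 kcal/mol too low.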